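What sits on the reacting atoms in `C=CC[N+:1](=[CH2:5])[O-:2].FC(F)(F)c1ccc([C:4]#[CH:8])cc1>>C=CC[N:1]1[CH2:5][C:4](c2ccc(C(F)(F)F)cc2)=[CH:8][O:2]1`? N1 carries an allyl group, the oxygen O2 and the methylene end C5, and it bears a formal positive charge against the negative charge on O2. On the other molecule, C8 is the terminal alkyne carbon with its hydrogen, while C4 bears an aryl ring with a trifluoromethyl group para to the alkyne.

The step drawn here, read from left to right, is a 1,3-dipolar cycloaddition of a nitrone to an alkyne.

Two bonds must form, C5-C4 and O2-C8, and the ring that closes has five atoms: N1, C5, C4, C8 and O2. C5-N1 drops to a single bond, and C4-C8 drops from a triple to a double bond.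

What might the structures alone suggest about the climb? The forecaster reasoned that the aryl ring would draw electron density from the alkyne and make it a better partner for the nitrone oxygen. To the forecaster, oxygen at the terminal carbon C8 would be the less favoured orientation. It reasoned that the aryl ring near the forming C5-C4 bond would add some cost. The forecaster thought that a triple bond would need to bend further than a double bond. It concluded that the barrier would lie a little above that of a nitrone adding to an alkene. The forecaster reasoned that the new sigma bonds and a conjugated double bond in the ring would release more energy than an alkene addition would.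

Before any height can be quoted, one has to ask which energy is meant, and counted from where. Energies are given in electronic energy at ωB97M-V/def2-TZVP//B3LYP-D3(BJ)/def2-SVP in the gas phase and a barrier is counted from the complex of the two partners, unless something else is named. For the saddle point, the calculation finds a barrier of 18.2 kcal/mol at ωB97M-V/def2-TZVP//B3LYP-D3(BJ)/def2-SVP in the gas phase, in electronic energy, above the complex of the two partners. The blind forecast of 19.0 kcal/mol for the barrier in electronic energy above the complex of the two partners at ωB97M-V/def2-TZVP//B3LYP-D3(BJ)/def2-SVP in the gas phase proved 0.8 kcal/mol too high, which counts as a hit.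

Is that bare figure enough? Counting zero-point energy yields a barrier of 18.5 kcal/mol at ωB97M-V/def2-TZVP//B3LYP-D3(BJ)/def2-SVP in the gas phase, in electronic energy with zero-point energy, above the complex of the two partners. The next question concerns heat, and enthalpy brings a barrier of 17.5 kcal/mol at ωB97M-V/def2-TZVP//B3LYP-D3(BJ)/def2-SVP in the gas phase, in enthalpy, above the complex of the two partners. What does free energy say? The computed answer is a barrier of 20.9 kcal/mol at ωB97M-V/def2-TZVP//B3LYP-D3(BJ)/def2-SVP in the gas phase, in free energy (harmonic, 1 atm), above the complex of the two partners. And the low modes? Their treatment leads to a barrier of 20.0 kcal/mol at ωB97M-V/def2-TZVP//B3LYP-D3(BJ)/def2-SVP in the gas phase, in free energy (low modes after Grimme, 1 atm), above the complex of the two partners.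

One setting remains to be checked. The standard state of a free energy is the reference concentration of a dissolved species, or the reference pressure of a gas, at which that free energy is counted. The harmonic treatment then stands at a barrier of 20.9 kcal/mol at ωB97M-V/def2-TZVP//B3LYP-D3(BJ)/def2-SVP in the gas phase, in free energy (harmonic, 1 M), above the complex of the two partners. Its counterpart comes to a barrier of 20.0 kcal/mol at ωB97M-V/def2-TZVP//B3LYP-D3(BJ)/def2-SVP in the gas phase, in free energy (low modes after Grimme, 1 M), above the complex of the two partners.

Where does the path end? The geometry calculation reports a -44.7 kcal/mol reaction energy at B3LYP-D3(BJ)/def2-SVP in the gas phase, in electronic energy, between the minima at the two ends of the path. The final energies give a -45.8 kcal/mol reaction energy at ωB97M-V/def2-TZVP//B3LYP-D3(BJ)/def2-SVP in the gas phase, in electronic energy, between the minima at the two ends of the path. The blind forecast of -48.0 kcal/mol for the reaction energy in electronic energy between the minima at the two ends of the path at ωB97M-V/def2-TZVP//B3LYP-D3(BJ)/def2-SVP in the gas phase proved 2.2 kcal/mol too low.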